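`FC(F)[C:8]#[N+:4][S-:6].FC(F)(F)/[N:5]=[CH:3]/c1ccccc1`

Two new bonds have to be made here: C8-C3 and S6-N5. Nothing has to be broken outright, but two multiple bonds give up part of their order: C3-N5 drops to a single bond, and C8-N4, drawn triple on the left, is drawn double on the right.

The step as drawn is `FC(F)[C:8]#[N+:4][S-:6].FC(F)(F)/[N:5]=[CH:3]/c1ccccc1>>FC(F)[C:8]1=[N:4][S:6][N:5](C(F)(F)F)[C@@H:3]1c1ccccc1`. As drawn, from left to right, this step is a 1,3-dipolar cycloaddition of a nitrile sulfide to an imine. This way round is computed here as a rival to the other one; whether partners of these two kinds take it in an experiment is not said here.

Read the left side atom by atom. In the nitrile sulfide a difluoromethyl group stands on C8, C8 is triply bonded to N4, N4 carries the formal plus charge, and the terminal S6 carries the formal minus charge. In the imine, C3 carries a hydrogen and a phenyl ring and is doubly bonded to N5, and N5 carries a trifluoromethyl group. The pairing is carbon to carbon and sulfur to nitrogen: C8 has to meet C3, and S6 has to meet N5.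

On the right the formal charges are gone. The product is a five-membered ring of two carbons, two nitrogens and one sulfur. S6 now stands between N4 and N5. N5 has three single bonds: to C3, to S6 and to the carbon of the trifluoromethyl group. C3 has four single bonds: to C8, to N5, to its hydrogen and to the phenyl ring. The difluoromethyl group stays on C8.

Now to the calculation. What follows is electronic energy at B3LYP-D3(BJ)/def2-SVP in the gas phase wherever nothing else is named, with each barrier counted from the complex of the two partners. By bond order is meant the Wiberg bond order in the IAO basis, by charge the IAO charge. Along the path the bonds change in one stage.

Look at the two pairs of atoms that have to join, C8 with C3 and S6 with N5. 3% into the stretch of the path in which the bonds change, the electronic energy at B3LYP-D3(BJ)/def2-SVP in the gas phase stands at 5.7 kcal/mol above the complex of the two partners; C8-C3 is 2.55 Å long (bond order 0.07), S6-N5 is 2.86 Å long (0.06).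

Where does the transition state lie on this stretch? The transition state lies at 41% of the stretch of the path in which the bonds change. How high does it stand? The climb comes out as a 12.7 kcal/mol barrier in electronic energy above the complex of the two partners at B3LYP-D3(BJ)/def2-SVP in the gas phase, with a 14.2 kcal/mol barrier in electronic energy above the complex of the two partners at ωB97M-V/def2-TZVP//B3LYP-D3(BJ)/def2-SVP in the gas phase beside it. How far have the bond changes come at that saddle point? Judged by how far the bond changes have come at the transition state, 35% on average (under 40% early, over 60% late), the transition state is early; the per cent of the stretch says where it lies on the way, which is another measure.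

Now look again at C8-C3 and S6-N5, this time at the far side of the saddle point. 98% into the stretch of the path in which the bonds change, the electronic energy at B3LYP-D3(BJ)/def2-SVP in the gas phase stands at 15.1 kcal/mol below the complex of the two partners; C8-C3 is 1.55 Å long (bond order 0.94), S6-N5 is 1.97 Å long (0.81). At 98% of that stretch the path is not yet at its end: the energy there lies 7.4 kcal/mol above the minimum at the product end of the path. The calculation gives a reaction energy of -22.5 kcal/mol in electronic energy between the minima at the two ends of the path at B3LYP-D3(BJ)/def2-SVP in the gas phase. With the geometries unchanged, a better level, ωB97M-V/def2-TZVP, gives this step a reaction energy of -35.6 kcal/mol.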